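Start where nothing has changed yet. One partner is `C[C:6](F)=[C:3]=O`: C6 carries a methyl group and a fluorine and is doubly bonded to C3, and C3 is in turn doubly bonded to oxygen. The other partner is `C1[CH:7]=[CH:8]1`, a three-membered ring in which C7 and C8 share the double bond and a methylene group bridges them. The product is `C[C@@:6]1(F)[C:3](=O)[C@H:7]2C[C@@H:8]12`.

What has to happen can be read from the drawings. C6-C8 forms. C3-C7 forms. C6-C3 drops to a single bond, and C7-C8 drops to a single bond. A four-membered ring results, joined to the three-membered one along a shared edge, and the oxygen stays doubly bonded to its carbon.

The drawings are silent on everything else, and a sceptic wants it asked openly. Do the two new bonds close together, or one after the other? Where on the path does the transition state lie? How high is it?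

Such questions need agreed terms. For the bonds, by bond order is meant the Wiberg bond order in the IAO basis, by charge the IAO charge. For the heights, energies are given in electronic energy at B3LYP-D3(BJ)/def2-SVP in the gas phase, unless something else is named, and a barrier is counted from the complex of the two partners.

The place to look at the start is the pair of gaps between the partners, from C6 to C8 and from C3 to C7. Are they alike? In the calculation, 1% into the stretch of the path in which the bonds change, the electronic energy at B3LYP-D3(BJ)/def2-SVP in the gas phase stands at 3.0 kcal/mol above the complex of the two partners; C6-C8 is 2.99 Å long (bond order 0.02), C3-C7 is 2.40 Å long (0.11).

The next thing to know is where the top of the path stands, and the computed path settles it: the transition state comes at 14% of the stretch of the path in which the bonds change. How high is that top? The saddle point has a barrier of 6.7 kcal/mol in electronic energy above the complex of the two partners at B3LYP-D3(BJ)/def2-SVP in the gas phase. One number from one method is thin evidence, and a second opinion on the same geometry is available: a barrier of 9.5 kcal/mol in electronic energy above the complex of the two partners at ωB97M-V/def2-TZVP//B3LYP-D3(BJ)/def2-SVP in the gas phase.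

Past the top, the question of the two gaps comes back. What do C3-C7 and C6-C8 look like further on, and where does the energy stand? On the far side of the saddle point, 49% into the stretch of the path in which the bonds change, the electronic energy at B3LYP-D3(BJ)/def2-SVP in the gas phase stands at 2.0 kcal/mol below the complex of the two partners; C6-C8 is 2.49 Å long (bond order 0.41), C3-C7 is 1.54 Å long (0.87).

Is there a resting place anywhere on the way, an intermediate with its own minimum? According to the computed profile, the path runs in two stages through a single transition state, with no minimum between them.

That leaves the sequence of the two new bonds, which has to be judged over the whole course and by one common yardstick, the point at which each bond is midway through its change. By that yardstick C3-C7 reaches half of its change at 16% of the stretch of the path in which the bonds change, while C6-C8 reaches half of its change at 56% of that stretch. The verdict of the calculation on the sequence is plain: along the path C6-C8 lags behind C3-C7.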